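Three bonds have to be made or broken in `C[N+:4](C)([CH2:2][CH3:9])[CH-:5][c:1]1c(F)c(F)c(F)c(F)c1F>>[CH2:9]=[CH2:2].C[N:4](C)[CH2:5][c:1]1c(F)c(F)c(F)c(F)c1F`: H9-C5 forms, H9-C9 breaks and C2-N4 breaks. As drawn, from left to right, this step is an alpha',beta elimination of a free ammonium ylide over five centres, the ylide carbon taking the beta hydrogen, giving an alkene and a tertiary amine. The reactant `[CH3:9][CH2:2][N+:4](C)(C)[CH-:5][c:1]1c(F)c(F)c(F)c(F)c1F` is an overall neutral molecule with two opposite formal charges on neighbouring atoms. N4 carries the positive charge and four carbon substituents: two methyl groups, the methylene carbon C2 and C5. C5 carries the negative charge, and its other partners are one hydrogen and the ring carbon C1. C1 belongs to a six-membered carbon ring, and each of the other five ring carbons bears a fluorine atom. The ethyl group runs from N4 through C2 to the methyl carbon C9, and H9 is one of the three hydrogens on C9. The atoms H9, C9, C2, N4 and C5 form an open chain, with H9 four bonds from C5 along it, and the new bond joins the two ends of this chain. Two molecules emerge from the step. C9-C2 rises to a double bond in the alkene `[CH2:9]=[CH2:2]`, each of whose carbons bears two hydrogens. The other product, `C[N:4](C)[CH2:5][c:1]1c(F)c(F)c(F)c(F)c1F`, carries no formal charges: N4 is now a tertiary amine nitrogen bonded to two methyl groups and C5, and C5 has become a methylene carbon with the former H9 as its new hydrogen. Electronic energies in the gas phase, barriers from the reactant at its lowest located minimum; both levels on geometries from B3LYP-D3(BJ)/def2-SVP. -0.1 kcal/mol: by so much this step's barrier moves from M06-2X/def2-TZVP, 20.8 kcal/mol, to ωB97M-V/def2-TZVP, 20.7 kcal/mol. The 35 steps of its class computed alike show +0.5 kcal/mol in the median for that change, eight of ten between -0.1 kcal/mol and +0.8 kcal/mol: this step lies at the lower edge of that span. Little comes from the class's median move, +0.5 kcal/mol, so look to the allowance; take what M06-2X/def2-TZVP gives for the barrier of a next step computed alike, add the class's median, and the result estimates the ωB97M-V/def2-TZVP barrier within an allowance of 0.6 kcal/mol: for eight of ten or more of the counted steps the allowance was enough. With no median added, this step's two barriers, 20.8 kcal/mol and 20.7 kcal/mol, are 0.1 kcal/mol apart; adding the median gives 21.3 kcal/mol and leaves 0.6 kcal/mol: within the allowance; for this one step adding the median widens the miss. This step belongs to the 35 steps counted.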